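`[H]/[N:4]=[CH:5]/N(N)C(=O)N[CH:7]=O`

Two bonds have to be made and one broken in this step: N4-C7 forms, C5-H7 forms, and C7-H7 breaks. The reactant `[H]/[N:4]=[CH:5]/N(N)C(=O)N[CH:7]=O` is an open chain. At one end stands the imine nitrogen N4, doubly bonded to C5; at the other stands the formyl carbon C7, which carries H7 and a carbonyl oxygen. Between C5 and C7 lie a nitrogen that bears an amino group, a carbonyl carbon and a further nitrogen. Joining N4 to C7 therefore closes a six-membered ring, and the product `NN1C(=O)N[C:7](=O)[NH:4][CH2:5]1` is that ring. In the same step H7 leaves C7 and arrives on C5, so that C5 becomes a methylene carbon, and C5-N4 drops to a single bond. C7 keeps its carbonyl oxygen throughout and ends up flanked by two ring nitrogens.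

At the saddle point the reacting atoms N4, C5, C7 and H7 form a ring of four atoms. The saddle point and the minima on both sides of it were optimised at B3LYP-D3(BJ)/def2-SVP in the gas phase; every other level discussed below is a single point on those structures.

Two questions are open for a reader who meets a barrier for this step in a paper. How high is it? And how much of the quoted number belongs to the level at which it was obtained? A convention is needed before either is taken up: barriers are counted from the minimum at the reactant end of the path; unless something else is named they are given in electronic energy, in the gas phase, at B3LYP-D3(BJ)/def2-SVP.

The shifts come before the absolute values. The geometry's own level differs from its nearest neighbour only in the dispersion correction, and at B3LYP-D3(BJ)/def2-SVP, in electronic energy, the D3(BJ) dispersion term moves the barrier, counted from the minimum at the reactant end of the path, by 0.9 kcal/mol, which counts as about the same. For the remaining level, the calculation finds that going from B3LYP-D3(BJ)/def2-SVP to M06-2X/def2-TZVP//B3LYP-D3(BJ)/def2-SVP, in electronic energy in the gas phase, raises the barrier, counted from the minimum at the reactant end of the path, by 4.0 kcal/mol.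

What is shown concerns these three levels and this one saddle point, nothing beyond them. As for the barriers themselves, with the saddle point and the minima on both sides kept as optimised at B3LYP-D3(BJ)/def2-SVP, the barrier in electronic energy above the minimum at the reactant end of the path in the gas phase comes to 59.5 kcal/mol at B3LYP-D3(BJ)/def2-SVP, 60.4 kcal/mol at B3LYP/def2-SVP and 63.6 kcal/mol at M06-2X/def2-TZVP.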